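`FC(F)(F)[C:6]#[N+:1][S-:5].CC[C:7](C1CC1)=[O:9]>>CC[C@:7]1(C2CC2)[S:5][N:1]=[C:6](C(F)(F)F)[O:9]1`

`[CH:6]#[N+:1][S-:5].CC[C:7](C1CC1)=[O:9]>>CC[C@:7]1(C2CC2)[S:5][N:1]=[CH:6][O:9]1`

As drawn, from left to right, either reaction is a 1,3-dipolar cycloaddition of a nitrile sulfide to a carbonyl group.

Same in both: the trifluoromethyl member and the hydrogen member share one ketone, with C7 as its carbonyl carbon and O9 as its oxygen; C7 also carries an ethyl group and a cyclopropyl ring. The other partner in each is a nitrile sulfide, a three-atom chain running from C6 through N1 to S5, drawn with a triple bond between C6 and N1, a plus charge on N1 and a minus charge on S5.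

Two bonds form in both reactions: C6-O9 and S5-C7. No bond breaks outright as drawn. O9-C7 drops to a single bond. C6-N1 is drawn triple in the nitrile sulfide and double in the product.

The one thing changed is the group on C6: a trifluoromethyl group in the trifluoromethyl member, a hydrogen in the hydrogen member. C6 gains a bond, so the varied group sits directly on a reacting atom.

Each product has a five-membered ring holding one oxygen, one sulfur, one nitrogen and two carbons. C7 keeps its ethyl group and cyclopropyl ring there, and C6 keeps the varied group.

At 1.0 kcal/mol or less a gap counts as too close to call; all barriers here are electronic energies in the gas phase; both levels are asked on one set of geometries, optimised at B3LYP-D3(BJ)/def2-SVP; the two barriers have one kind of zero: the separated molecules.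

The trifluoromethyl member comes to a barrier of 8.6 kcal/mol at M06-2X/def2-TZVP, the hydrogen member to one of 11.7 kcal/mol: the two lie 3.1 kcal/mol apart, and the trifluoromethyl member has the lower barrier.

The barriers at ωB97M-V/def2-TZVP are 6.6 kcal/mol for the trifluoromethyl member and 9.9 kcal/mol for the hydrogen member: the trifluoromethyl member has the lower one, by 3.3 kcal/mol.

The barriers move by -2.0 kcal/mol for the trifluoromethyl member and by -1.8 kcal/mol for the hydrogen member between M06-2X/def2-TZVP and ωB97M-V/def2-TZVP; taken as the hydrogen member's barrier less the trifluoromethyl member's, the gap is +3.1 kcal/mol at M06-2X/def2-TZVP and +3.3 kcal/mol at ωB97M-V/def2-TZVP, a move of 0.2 kcal/mol.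

For the 31 pairs counted in this class, which 31 reactions make up, a barrier's move has a median size of 1.9 kcal/mol, a gap's move one of 0.4 kcal/mol, and eight of ten gaps move by no more than 0.6 kcal/mol; of the 25 pairs whose gap is called at M06-2X/def2-TZVP, the order is kept at ωB97M-V/def2-TZVP by 25, turned round by none and too close to call for none; this pair is among those counted.

For a further pair of this class, the gap at M06-2X/def2-TZVP stands for the gap at ωB97M-V/def2-TZVP, give or take 0.6 kcal/mol in eight cases of ten; a barrier by itself moves by 1.9 kcal/mol in the median, at least twice as far as a gap (0.4 kcal/mol); how true either level is lies outside these numbers.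

For this pair the gap's move is 0.2 kcal/mol: within the 0.6 kcal/mol of eight in ten; the pair's order holds: the trifluoromethyl member has the lower barrier at M06-2X/def2-TZVP and at ωB97M-V/def2-TZVP.

How often such an estimate holds was counted on some computed cases of the class; for further cases it may hold less often.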